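Question: what happens along the path on which `[CH2:8]=[CH:3][C:1](=[OH+])[C:9](=[CH2:5])COC` closes to the ring cation `COCC1=C(O)[CH+]CC1`, how high is its barrier, and where does its transition state lie?

One bond has to be made, C8-C5, and the drawn structures show none that is broken outright. C8-C3 drops to a single bond, and C9-C5 drops to a single bond. With its labels, the reaction is `COC[C:9]([C:1](=[OH+])[CH:3]=[CH2:8])=[CH2:5]>>COC[C:9]1=[C:1](O)[CH+:3][CH2:8][CH2:5]1`.

In the reactant, C1 carries the oxygen, which bears a hydrogen and the formal positive charge. C1 is bonded to C3 on one side and to C9 on the other. C3 is double-bonded to the methylene end C8, and C9 is double-bonded to the methylene end C5. C9 also carries the methoxymethyl group. The carbons C5, C9, C1, C3 and C8 thus form an open chain with a methylene carbon at each end, and the new bond ties these two ends to each other.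

The product holds a five-membered ring of carbon atoms. In it the oxygen is part of a hydroxyl group, and the formal positive charge stands on C3. The drawn double bond of the ring lies between the carbon with the hydroxyl group and the carbon with the methoxymethyl group, which stays on C9.

Three things are open. How high is the barrier? Where on the path does the transition state lie? In how many stages do the bonds change?

The answer needs its terms fixed: the level is B3LYP-D3(BJ)/def2-SVP in the gas phase and the energies are given in electronic energy, unless something else is named; a barrier is counted from the minimum at the reactant end of the path, and by bond order is meant the Wiberg bond order in the IAO basis.

The atoms to watch along the path are C8 and C5, the two ends of the new bond. In the calculation, at 3% of the stretch of the path in which the bonds change the electronic energy at B3LYP-D3(BJ)/def2-SVP in the gas phase is 5.7 kcal/mol above the minimum at the reactant end of the path, with C8-C5 at 2.66 Å (bond order 0.10).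

The next place to look is the top of the climb. The transition state lies at 48% of the stretch of the path in which the bonds change. The climb to that point comes out as a barrier of 14.3 kcal/mol in electronic energy above the minimum at the reactant end of the path at B3LYP-D3(BJ)/def2-SVP in the gas phase, with a barrier of 14.2 kcal/mol in electronic energy above the minimum at the reactant end of the path at ωB97M-V/def2-TZVP//B3LYP-D3(BJ)/def2-SVP in the gas phase beside it. Judged by how far the bond changes have come, the transition state is early.

Beyond the crest, the gap between the two chain ends is again the thing to look at. On the computed path, at 73% of the stretch of the path in which the bonds change the electronic energy at B3LYP-D3(BJ)/def2-SVP in the gas phase is 7.1 kcal/mol above the minimum at the reactant end of the path, with C8-C5 at 1.88 Å (bond order 0.74).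

Where does the new bond reach the midpoint of its change? C8-C5 is half changed at 57% of the stretch of the path in which the bonds change.

And the number of stages? Along the path the bonds change in one stage.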